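`C=[C:3]([C:9](N)=[O:2])[CH2:8]C`

The ring of four reacting atoms at the saddle point, C3, C9, O2 and C8, belongs to this reaction: `C=[C:3]([C:9](N)=[O:2])[CH2:8]C>>C=[C:3]=[C:9](N)[O:2][CH2:8]C`. The steps of one class all share one pattern of changing bonds between the same elements; in this step a carbon-oxygen bond forms, a carbon-carbon bond breaks, a carbon-carbon single bond becomes a double bond and a carbon-oxygen double bond becomes a single bond; the members are steps that start from one molecule, taken from two public data sets and computed anew. In the steps of one class the same bonds change and the same ones share an atom; the members have at most 10 non-hydrogen atoms. The starting molecule `C=[C:3]([CH2:8]C)[C:9](N)=[O:2]` is a primary amide. Its carbonyl carbon C9 bears the amino group and the doubly bonded oxygen O2, and a single bond joins C9 to C3. C3 is an alkene carbon: a double bond ties it to a terminal methylene carbon, and single bonds tie it to C9 and to C8. C8 is the methylene carbon of an ethyl group, with two hydrogens and a methyl group on it. The ethyl group changes its point of attachment, from carbon to oxygen: C8-C3 breaks and the new bond C8-O2 forms. C9-C3 rises to a double bond, and C9-O2 drops to a single bond. The product `C=[C:3]=[C:9](N)[O:2][CH2:8]C` is an allene with C3 at its centre, double-bonded to the terminal methylene carbon and to C9. C9 now bears the amino group and O2, and O2 bears the ethyl group through C8, an ethoxy group on the allene end. B3LYP-D3(BJ)/def2-SVP, gas phase, for energies, geometries and harmonic frequencies alike; in this class one molecule passes through the saddle point, and both barriers count from the minimum at the reactant end of the path. Zero-point energy is what a molecule's vibrations keep at absolute zero; a barrier takes in its change from starting point to saddle point. This step's barrier goes from 99.9 kcal/mol in electronic energy to 96.6 kcal/mol with zero-point energy: by -3.3 kcal/mol. -2.4 kcal/mol is the median correction over 244 of the class's steps, and -3.3 kcal/mol to -1.3 kcal/mol holds four in five of them; the step told here lies at the lower end of that range. With 2.4 kcal/mol taken off, the electronic barrier met the barrier with zero-point energy within 1.1 kcal/mol in at least four of five counted steps; the same serves for a further step of the class. Checked on this step itself: 97.5 kcal/mol from the rule, 96.6 kcal/mol from the calculation, a distance of 0.9 kcal/mol, inside the margin.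

How often such an estimate holds was counted on some computed cases of the class; for further cases it may hold less often.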